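Look at the board with me: `Cc1cc(O[c:6]2c([n:12][c:7](S(=O)(=O)c3ccc(cc3)C)[cH:3][c:9]2[O:2][CH2:1][CH:11]=[CH2:10])OCC)cc(C)c1>>CCOC1[N:12]=[C:7](S(=O)(c2ccc(C)cc2)=O)[C@H:3]([C:9]([C:6]=1Oc1cc(cc(C)c1)C)=[O:2])[CH2:10][CH:11]=[CH2:1]`.

The forecaster thought first of the ring: much of the cost of this step would lie in giving up its aromatic character. This is the Claisen rearrangement of an allyl aryl ether.

What can you read off the drawing? In the reactant, C1, C11 and C10 make up the allyl chain, with C1 bonded to O2 and C10 as the terminal carbon. O2 sits on the ring carbon C9. The neighbouring ring carbon C3 carries a hydrogen and lies between C9 and C7, and C7 bears the sulfonyl group and is bonded to N12. In the product, C10-C3 is a new bond and C1-O2 is lost. O2-C9 becomes a double bond, C10-C11 drops to a single bond, and C11-C1 becomes double.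

How much should all this cost? The forecaster reasoned that the ring nitrogen and the sulfonyl group would leave the ring electron-poor. That should make O2 a better leaving partner. The ethoxy and aryloxy groups should donate some density. The sulfonyl group beside C3 should hinder C10 a little. The forecaster judged that these effects would largely cancel. It expected a barrier close to that of the parent ether.

And the two bonds that form and break? The forecaster reasoned that the electron-poor ring would favour early cleavage of C1-O2. The sulfonyl group should also discourage a close approach of C10 to C3. The forecaster concluded that C10-C3 would be the longer of the two at the transition state.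

Now you can turn to the calculation. The neural network potential OrbMol v2 gave both energies and geometries. Gas-phase electronic energy is meant, counted from the minimum at the start of the path.

So how high is the climb? The computation gives a barrier of 37.8 kcal/mol. The blind forecast of 35.0 kcal/mol for the barrier ended up 2.8 kcal/mol too low. For the product side, you can note a 12.4 kcal/mol reaction energy between the minima at either end. The barrier belongs to one initial conformer.

Now the transition state. Wiberg bond orders are those of GFN2-xTB. What do you see around the ring? You find a C9-C3 bond order of 1.15 at the saddle, a C3-C7 bond order of 1.29 and a C9-C6 bond order of 1.18. The two heteroatom contacts show an O2-C9 bond order of 1.47 and a C7-N12 bond order of 1.51. Within the allyl chain you have a C11-C1 bond order of 1.50 and a C10-C11 bond order of 1.45.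

What about the bond that forms? The product has C10-C3 measuring 1.56 Å in the path's last minimum. Next comes a C10-C3 bond order of 0.34 at the transition state, with C10-C3 of length 2.18 Å in the transition structure. The guess of 2.33 Å for C10-C3 was 0.15 Å too long.

And the bond that breaks? The reactant has C1-O2 at 1.44 Å at the reactant end. Next comes a C1-O2 bond order of 0.28 at the saddle point, with C1-O2 measuring 2.14 Å in the transition state. The guess of 2.22 Å for C1-O2 proved 0.08 Å too long. The potential approximates ωB97M-V with def2-TZVPD. The energy of the saddle point was lowered by three tenths of a kcal/mol, a correction fitted to DFT on related steps.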